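What could be known before any calculation? The forecaster saw the structures, the bonds that change, the level, the medium and the question asked; it saw no energy, no length and no charge. The step as drawn is `CC(C)(C)[N+:3](=[CH2:2])[O-:9].CO[CH:8]=[CH2:5]>>CO[C@@H:8]1[CH2:2][N:3](C(C)(C)C)[O:9][CH2:5]1`. As drawn, from left to right, this step is a 1,3-dipolar cycloaddition of a nitrone to an alkene. Partner A is `[CH2:2]=[N+:3]([O-:9])C(C)(C)C`, which bears C2, N3 and O9, and partner B is `[CH2:5]=[CH:8]OC`, which bears C5 and C8.

Read off the drawing, C2-C8 and O9-C5 are the two bonds that form, and they close a ring of five atoms through C8, C2, N3, O9 and C5. C2-N3 drops to a single bond and C8-C5 drops to a single bond. The methoxy group stands on C8, the tert-butyl group stands on N3, and C5 is the methylene end of partner B. Three things stay out of sight in the drawing: how high the climb is, how long the forming bonds are at the transition state, and where that transition state lies along the path.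

The forecaster reasoned that the two partners were matched in a favourable way, with C2 as electrophile and partner B as nucleophile, but it was mistaken about the match as drawn: C2 bonds to C8, whereas the nucleophilic carbon of partner B is C5. It expected a concerted transition state with C2-C8 as the more advanced bond and O9-C5 considerably longer. It argued that the methoxy group should stabilise positive character developing at C8, and that this should lower the barrier, but the premise is mistaken: an electrophile bonding first to C8 would leave that character on C5. The forecaster guessed a figure for the barrier from this reasoning and a length for each forming bond. The forecaster judged that an exothermic step with such a barrier would have an early transition state, with both forming bonds still long.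

What does the calculation say to each of these? For the energies, here the level is ωB97M-V/def2-TZVP//B3LYP-D3(BJ)/def2-SVP in the gas phase, energies are told in electronic energy with zero-point energy and a barrier is measured from the complex of the two partners, save where something else is named. How much does the step release overall? The step has a -20.4 kcal/mol reaction energy at ωB97M-V/def2-TZVP//B3LYP-D3(BJ)/def2-SVP in the gas phase, in electronic energy with zero-point energy, between the minima at the two ends of the path. The climb to the saddle point comes out as a barrier of 22.5 kcal/mol at ωB97M-V/def2-TZVP//B3LYP-D3(BJ)/def2-SVP in the gas phase, in electronic energy with zero-point energy, above the complex of the two partners. The blind forecast of 13.5 kcal/mol for the barrier in electronic energy with zero-point energy above the complex of the two partners at ωB97M-V/def2-TZVP//B3LYP-D3(BJ)/def2-SVP in the gas phase was 9.0 kcal/mol too low. Does the path pause anywhere between its ends? Along the path the bonds change in one stage.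

What do the frontier orbitals of the two partners offer? Partner A has the HOMO of partner A at -6.0 eV at B3LYP-D3(BJ)/def2-SVP and the LUMO of partner A at -0.6 eV at B3LYP-D3(BJ)/def2-SVP. Partner B has the HOMO of partner B at -6.1 eV at B3LYP-D3(BJ)/def2-SVP and the LUMO of partner B at 0.7 eV at B3LYP-D3(BJ)/def2-SVP. Setting the two possible pairings side by side, the gap from the HOMO of partner B to the LUMO of partner A at B3LYP-D3(BJ)/def2-SVP, 5.6 eV, is smaller than the gap from the HOMO of partner A to the LUMO of partner B at B3LYP-D3(BJ)/def2-SVP, 6.7 eV.

Now the geometry of the saddle point, one bond at a time. How long is the carbon-carbon bond in the making? The optimised structure has C2-C8 measuring 2.11 Å at the transition state. The forecast of 2.12 Å for C2-C8 was 0.01 Å too long, which counts as a hit. And the bond from oxygen to carbon? The same structure has O9-C5 measuring 2.08 Å. The forecast of 2.40 Å for O9-C5 was 0.32 Å too long. How much distance is still to go? In the finished ring the calculation has C2-C8 measuring 1.55 Å at the product end of the path and O9-C5 measuring 1.43 Å.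

Lengths need a second measure beside them, and here bond orders are Wiberg bond orders in the IAO basis and charges are IAO charges, at B3LYP-D3(BJ)/def2-SVP. How much bonding has each new contact acquired? The bond order of C2-C8 at the transition state, 0.44, and that of O9-C5, 0.39, are about the same. C2-C8 stands at 45% of its change in bond order at the transition state, and O9-C5 stands at 40% of its change in bond order. What of the bonds that were there from the start? The saddle point has C2-N3 with a bond order of 1.32, C8-C5 with a bond order of 1.44 and N3-O9 with a bond order of 1.22. On average the two forming bonds stand at 43% of their change in bond order. As to where this point lies on the path, the blind forecast that the transition state would be early does not hold: the saddle point is central.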